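`CC(C)/[CH:8]=[S+:9]/[O-:7].C/[CH:1]=[CH:3]/C(F)(F)F`

Look at what sits on the reacting atoms before anything else. On one side, C8 carries an isopropyl group and is double-bonded to S9, and S9 holds O7. As drawn, S9 has a formal positive charge and O7 a formal negative one. On the other side, C1 bears a methyl group and its neighbour C3 bears the trifluoromethyl group. Here is the reaction as drawn: `CC(C)/[CH:8]=[S+:9]/[O-:7].C/[CH:1]=[CH:3]/C(F)(F)F>>CC(C)[C@H:8]1[S:9][O:7][C@@H:1](C)[C@@H:3]1C(F)(F)F`. As drawn, from left to right, this step is a 1,3-dipolar cycloaddition of a sulfine (a thiocarbonyl oxide) to an alkene.

Which bonds must change? C8-C3 forms and O7-C1 forms, so a new ring closes. C8-S9 drops to a single bond and C3-C1 drops to a single bond. The product is a ring of five atoms holding C8, S9, O7, C1 and C3.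

What could you say from the structures alone? Follow a blind forecast. The forecaster reasoned that the trifluoromethyl group would lower the empty orbital of the alkene. It reasoned that this would make the alkene a fair partner for the carbon end of the sulfine. The forecaster expected the isopropyl group on C8 to cost something. The forecaster judged that the barrier should sit near the upper end of what a matched pair would give. The forecaster argued that two strong new bonds would replace a weak carbon-sulfur pi bond and the carbon-carbon pi bond. It expected the charge separation of the sulfine to be relieved as well. It thought the weak sulfur-oxygen single bond of the ring would count against that. The forecaster concluded that the step should be clearly downhill.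

So how high is the climb? We need one convention: barriers are counted from the separated molecules; unless something else is named they are given in electronic energy, in the gas phase, at ωB97M-V/def2-TZVP//B3LYP-D3(BJ)/def2-SVP. The calculation finds a barrier in electronic energy above the separated molecules at ωB97M-V/def2-TZVP//B3LYP-D3(BJ)/def2-SVP in the gas phase that comes to 17.6 kcal/mol. The blind forecast of 18.0 kcal/mol for the barrier in electronic energy above the separated molecules at ωB97M-V/def2-TZVP//B3LYP-D3(BJ)/def2-SVP in the gas phase came out 0.4 kcal/mol too high, which counts as a hit.

That number is the bare electronic energy, so what happens as you dress it? Zero-point energy is the vibrational energy that a molecule keeps even in its lowest state. Include it and you arrive at a barrier in electronic energy with zero-point energy above the separated molecules at ωB97M-V/def2-TZVP//B3LYP-D3(BJ)/def2-SVP in the gas phase that comes to 19.0 kcal/mol. Enthalpy is next, with a barrier in enthalpy above the separated molecules at ωB97M-V/def2-TZVP//B3LYP-D3(BJ)/def2-SVP in the gas phase that comes to 18.3 kcal/mol. And free energy? The harmonic treatment gives a barrier in free energy (harmonic, 1 atm) above the separated molecules at ωB97M-V/def2-TZVP//B3LYP-D3(BJ)/def2-SVP in the gas phase that comes to 32.6 kcal/mol. What about the low modes? Handled after Grimme, they bring a barrier in free energy (low modes after Grimme, 1 atm) above the separated molecules at ωB97M-V/def2-TZVP//B3LYP-D3(BJ)/def2-SVP in the gas phase that comes to 33.4 kcal/mol. Now change the standard state. The harmonic route arrives at a barrier in free energy (harmonic, 1 M) above the separated molecules at ωB97M-V/def2-TZVP//B3LYP-D3(BJ)/def2-SVP in the gas phase that comes to 30.7 kcal/mol. The route after Grimme arrives at a barrier in free energy (low modes after Grimme, 1 M) above the separated molecules at ωB97M-V/def2-TZVP//B3LYP-D3(BJ)/def2-SVP in the gas phase that comes to 31.5 kcal/mol.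

Where does the step lead? The path ends with a reaction energy in electronic energy between the minima at the two ends of the path at ωB97M-V/def2-TZVP//B3LYP-D3(BJ)/def2-SVP in the gas phase that comes to -30.6 kcal/mol. The same path shows a reaction energy in electronic energy between the minima at the two ends of the path at B3LYP-D3(BJ)/def2-SVP in the gas phase that comes to -35.7 kcal/mol. The two sides show a reaction energy in electronic energy between the separate, relaxed molecules of the two sides at ωB97M-V/def2-TZVP//B3LYP-D3(BJ)/def2-SVP in the gas phase that comes to -39.1 kcal/mol. The blind forecast of -29.0 kcal/mol for the reaction energy in electronic energy between the separate, relaxed molecules of the two sides at ωB97M-V/def2-TZVP//B3LYP-D3(BJ)/def2-SVP in the gas phase came out 10.1 kcal/mol too high.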